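The bonds to make and break stand in the labels of the step we have on the board: `c1coc([C:5]2=[CH:6][CH:9]=[CH:1][CH2:4][S:2]2)c1>>c1coc([C:5](=[S:2])/[CH:6]=[CH:9]\[CH:1]=[CH2:4])c1`. Let us read the left side. S2, C5, C6, C9, C1 and C4 make up a six-membered ring, C4 is the saturated ring carbon, and the furan ring is bonded to C5. Now the right side. S2-C4 breaks, and that is the one bond lost outright; no new bond joins two atoms that were apart. S2-C5 rises to a double bond, C4-C1 rises to a double bond and C9-C6 rises to a double bond. C1-C9 drops to a single bond and C6-C5 drops to a single bond. The furan ring stands the same on both sides of the arrow. The step drawn here, read from left to right, is a six-electron ring opening of a 2H-thiopyran, in which the bond from sulfur to the saturated ring carbon breaks, to an open-chain thiocarbonyl compound with a cis middle double bond.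

We look for the saddle point between these two minima at B3LYP-D3(BJ)/def2-SVP, and the saddle point and both minima are optimised at that level. Every other level we bring in is a single point on those structures. Two questions go on the board. How high does the saddle point stand above the ring? And how far does that number differ from level to level? What follows is electronic energy at B3LYP-D3(BJ)/def2-SVP in the gas phase, with each barrier counted from the reactant at its lowest located minimum, wherever nothing else is named.

We begin with the level of the structures themselves. The calculation gives the step a barrier that comes to 24.7 kcal/mol above the reactant at its lowest located minimum, in electronic energy at B3LYP-D3(BJ)/def2-SVP in the gas phase. And the open chain against the ring? Here we read a reaction energy of 13.2 kcal/mol between the reactant and the product, each at its lowest located minimum, in electronic energy at B3LYP-D3(BJ)/def2-SVP in the gas phase.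

Now we keep the basis set and take the next functional. On our structures, the step has a barrier that comes to 29.1 kcal/mol above the reactant at its lowest located minimum, in electronic energy at PBE0-D3(BJ)/def2-SVP//B3LYP-D3(BJ)/def2-SVP in the gas phase. Set against B3LYP-D3(BJ)/def2-SVP, PBE0-D3(BJ)/def2-SVP//B3LYP-D3(BJ)/def2-SVP raises the barrier, counted from the reactant at its lowest located minimum, by 4.4 kcal/mol; both barriers are in electronic energy in the gas phase. The same single point returns a reaction energy of 18.5 kcal/mol between the reactant and the product, each at its lowest located minimum, in electronic energy at PBE0-D3(BJ)/def2-SVP//B3LYP-D3(BJ)/def2-SVP in the gas phase.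

Next we keep that functional and take the second basis set. The step now has a barrier that comes to 30.5 kcal/mol above the reactant at its lowest located minimum, in electronic energy at PBE0-D3(BJ)/def2-TZVP//B3LYP-D3(BJ)/def2-SVP in the gas phase. Set against B3LYP-D3(BJ)/def2-SVP, PBE0-D3(BJ)/def2-TZVP//B3LYP-D3(BJ)/def2-SVP raises the barrier, counted from the reactant at its lowest located minimum, by 5.8 kcal/mol; both barriers are in electronic energy in the gas phase. The same single point returns a reaction energy of 19.9 kcal/mol between the reactant and the product, each at its lowest located minimum, in electronic energy at PBE0-D3(BJ)/def2-TZVP//B3LYP-D3(BJ)/def2-SVP in the gas phase.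

The remaining functional comes with a basis set of its own. With it, the step has a barrier that comes to 30.2 kcal/mol above the reactant at its lowest located minimum, in electronic energy at ωB97X-D/6-311+G(d,p)//B3LYP-D3(BJ)/def2-SVP in the gas phase. The same single point returns a reaction energy of 16.9 kcal/mol between the reactant and the product, each at its lowest located minimum, in electronic energy at ωB97X-D/6-311+G(d,p)//B3LYP-D3(BJ)/def2-SVP in the gas phase. Set against B3LYP-D3(BJ)/def2-SVP, ωB97X-D/6-311+G(d,p)//B3LYP-D3(BJ)/def2-SVP raises the barrier, counted from the reactant at its lowest located minimum, by 5.5 kcal/mol; both barriers are in electronic energy in the gas phase.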